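What do the drawn structures alone tell? The hydroxy member starts from `N[n:2]1[cH:1][n:5][cH:3][c:6]1O`, the amino member from `N[c:6]1[cH:3][n:5][cH:1][n:2]1N`. Each is a five-membered ring with an amino group on N2 and the varied group on C6. C6 is bonded to N2 and to C3. N2 is an end of the breaking bond and C3 an end of the forming one, and the change sits next to both. In each member N2-C1 breaks and C1-C3 forms, which leaves a three-membered ring of C1, C3 and N5 hanging on C6, as in `N/N=C(\O)C1C=N1` and `N/N=C(\N)[C@H]1C=N1`. The reacting atoms form a ring of four atoms at the transition state.

What would one guess before any number is known? The forecaster reasoned that a lone-pair donor on C6 pushes density toward N2 and eases the cleavage at N2. It thought nitrogen the better donor, being less electronegative than oxygen. The forecaster expected the amino member to have the lower barrier, by a gap reflecting that difference in donor strength.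

An energy needs its convention: the level is ωB97M-V/def2-TZVP//B3LYP-D3(BJ)/def2-SVP in the gas phase and the energies are given in electronic energy, unless something else is named; a barrier is counted from the minimum at the reactant end of the path. On the ordering, the blind forecast that the amino member would have the lower barrier holds: the barrier in electronic energy above the minimum at the reactant end of the path at ωB97M-V/def2-TZVP//B3LYP-D3(BJ)/def2-SVP in the gas phase for the hydroxy member, 95.0 kcal/mol, is higher than that for the amino member, 89.9 kcal/mol. For the size of the difference, the blind forecast of 2.5 kcal/mol for the gap by which the amino member would lie below the other, both barriers taken in electronic energy above the minimum at the reactant end of the path at ωB97M-V/def2-TZVP//B3LYP-D3(BJ)/def2-SVP in the gas phase, came out 2.6 kcal/mol too small. Stated directly, the barrier in electronic energy above the minimum at the reactant end of the path at ωB97M-V/def2-TZVP//B3LYP-D3(BJ)/def2-SVP in the gas phase of the hydroxy member lies 5.1 kcal/mol above that of the amino member.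

What has to be known next is how each transition state looks. The bond that touches N2 comes up at once: N2-C1 at the transition state of the amino member, 1.66 Å, is shorter than that bond at the transition state of the hydroxy member, 2.04 Å. Then the new bond across the ring, where C1-C3 at the transition state of the hydroxy member, 1.84 Å, is longer than that bond at the transition state of the amino member, 1.74 Å.

Lengths alone do not say how far a bond has changed, and for that the bond orders are of Wiberg's kind, in the IAO basis, at B3LYP-D3(BJ)/def2-SVP. By that measure, the mean share of their change in bond order that the two forming and breaking bonds have made at the transition state of the hydroxy member, 55%, is larger than that at the transition state of the amino member, 45%. Within one member a sequence is settled: at the transition state of the hydroxy member, N2-C1 is further along than C1-C3. How evenly do the bonds change? In the calculation, the synchronicity at the transition state of the hydroxy member, 0.75, is smaller than that at the transition state of the amino member, 0.93. As to its place on the path, the transition state is central in both members.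

Where does the step end? At the product side, the reaction energy in electronic energy between the minima at the two ends of the path at ωB97M-V/def2-TZVP//B3LYP-D3(BJ)/def2-SVP in the gas phase for the amino member, 41.8 kcal/mol, is higher than that for the hydroxy member, 39.9 kcal/mol.

Which distance at the transition state goes along with the barrier here? In this pair the lower barrier in electronic energy above the minimum at the reactant end of the path at ωB97M-V/def2-TZVP//B3LYP-D3(BJ)/def2-SVP in the gas phase goes with the shorter C1-C3 distance at the transition state.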